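Start with what sits on the reacting atoms in `COC(=O)c1ccc([C@@H:11]2[CH:1]=[CH:8][CH2:4][CH:5]=[CH:10]2)cc1>>COC(=O)c1ccc(-[c:11]2[cH:1][cH:8][cH:4][cH:5][cH:10]2)cc1.[H][H]`: C11 carries H11 and a benzene ring with a methyl ester group para to it, and C4 is a methylene carbon, with H4 as one of its two hydrogens.

The step drawn here, read from left to right, is a loss of dihydrogen from a cyclohexa-1,4-diene to an arene.

How do C11 and C4 relate to each other? They are the two saturated carbons of the six-membered ring, with two ring atoms between them on each path around it, and the two drawn double bonds of that ring are C1-C8 and C5-C10. What stands on the right? There are two molecules: a biaryl, in which the former diene ring is a benzene ring joined through C11 to the ester-bearing ring, and dihydrogen, made of H11 and H4.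

Which bond is new, then? H11-H4 forms, and you will find no other new bond between named atoms. And which bonds are gone? H11-C11 breaks, and C4-H4 breaks. On the right, C11 bears no hydrogen and C4 bears one.

Now look at the ring bonds. C11-C1, C11-C10, C8-C4 and C4-C5 are drawn single on the left and stand as arene bonds on the right: each gains double-bond character. C1-C8 and C5-C10 are drawn double on the left and are arene bonds on the right as well.

Throughout this class one molecule becomes two; a reaction energy here is the product side's energy less the reactant side's, taken between the separate, relaxed molecules of the two sides; the level is B3LYP-D3(BJ)/def2-SVP in the gas phase, for geometries and harmonic frequencies too; free energies are for ideal gases at 298.15 K, each species at 1 atm. For this step the calculation gives a reaction energy of -5.3 kcal/mol in electronic energy and of -18.6 kcal/mol in free energy: its correction is -13.3 kcal/mol. The entropy term alone comes to -7.6 kcal/mol: two molecules move and turn freely where one did, and what was vibration is now free motion; beside the entropy term stands -5.7 kcal/mol of zero-point energy and thermal enthalpy. Over 8,144 computed steps of every class in which one molecule becomes two (up to 24 non-hydrogen atoms), the middle one of the corrections is -15.1 kcal/mol; four in five stay between -17.1 kcal/mol and -13.3 kcal/mol; for a similar step of a class not counted here: take 15.1 kcal/mol off its electronic reaction energy; margin 2.0 kcal/mol. The margin is too narrow for some kinds of splitting, though, which take off about 18 kcal/mol. Narrowed to this class (117 counted steps) the median correction is -13.8 kcal/mol and four in five fall between -15.3 kcal/mol and -13.3 kcal/mol; the step told here stands at the upper end of that range. The reaction energy in free energy of a further step of this class is estimated by its electronic reaction energy less 13.8 kcal/mol, the margin being 1.5 kcal/mol, as far as that range reaches from the median; what the margin covers is the correction's spread, not the error of a reaction energy. On this step the coarser rule gives -20.4 kcal/mol against -18.6 kcal/mol computed: 1.8 kcal/mol apart, inside the coarser rule's margin of 2.0 kcal/mol. By the class's median, -5.3 kcal/mol less 13.8 kcal/mol, the estimate for this step is -19.1 kcal/mol: a gap of 0.5 kcal/mol to the computed -18.6 kcal/mol, inside the class's margin of 1.5 kcal/mol; the nearer estimate is the class's.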